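The question is which bonds change in `CCO[C:4]1=[C:7](C)[C@H:3]2CC[C@@H:9]1[C:1]2=[O:8]>>CCO[C:4]1=[CH:9]CC[CH:3]=[C:7]1C.[C-:1]#[O+:8]`, and how high the barrier of this step is.

C3-C1 and C9-C1 have to break, and C1 leaves the ring system with O8 still attached. The step joins no two atoms that were unbonded in the reactant: every other change is a change of bond order between atoms already bonded. The reactant `CCO[C:4]1=[C:7](C)[C@H:3]2CC[C@@H:9]1[C:1]2=[O:8]` is a bridged bicycle with C3 and C9 as its two bridgeheads. Three bridges join them. The one-carbon bridge is the carbonyl carbon C1, which bears O8. The two-carbon bridge consists of C7 and C4, doubly bonded to each other; C7 stands next to C3 and bears the methyl group, and C4 stands next to C9 and bears the ethoxy group. The third bridge is a pair of methylene groups. Taking away the carbonyl bridge leaves the six-membered ring of C3, C7, C4, C9 and the two methylene carbons, a ring already present in the reactant.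

Now the valences. C3 gives up its bond to C1 and keeps its hydrogen and its methylene neighbour, so C3-C7 rises to a double bond. In the same way, C9 gives up its bond to C1, and C4-C9 rises to a double bond. C7 has four bonds to spend, and the methyl group, C4 and the double bond to C3 use them all, so C7-C4 drops to a single bond. The same count holds at C4, with the ethoxy oxygen in place of the methyl group. No hydrogen moves, and the methylene groups and the ethyl group stay as they are. The result is the diene `CCO[C:4]1=[CH:9]CC[CH:3]=[C:7]1C`, in which C3 and C9 are no longer stereocentres. C1 and O8 depart as `[C-:1]#[O+:8]`, carbon monoxide, with C1-O8 drawn as a triple bond. One molecule thus gives two.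

How high is the barrier to this fragmentation?

Each number in a solvent rests on single points at the gas-phase geometries, in electronic energy at B3LYP-D3(BJ)/def2-SVP, and is set against the gas phase; the barrier is counted from the minimum at the reactant end of the path; up to 0.5 kcal/mol counts as about the same. The calculation finds a barrier of 34.1 kcal/mol in the gas phase for this step. For acetonitrile, the conductor-like model raises the barrier by 1.8 kcal/mol; SMD raises it by 2.7 kcal/mol. For toluene, the conductor-like model raises the barrier by 1.0 kcal/mol; SMD raises it by 2.1 kcal/mol. Acetonitrile leaves the barrier 0.8 kcal/mol above where toluene leaves it, both in the conductor-like model. Charges are IAO charges. The labelled atoms are the carbonyl atoms C1 and O8, the bridgeheads C3 and C9, and the alkene carbons C4 and C7 of the reactant; at them C3-C1 and C9-C1 break, C3-C7 and C4-C9 rise to double bonds, C7-C4 drops to a single bond, and C1-O8 ends as the triple bond of carbon monoxide. At the transition state the labelled atoms bear 0.38 e less charge, signs aside, than at the reactant end of the path. Of every 100 steps computed alike whose labelled atoms bear over 0.10 e less charge, signs aside, at the transition state, acetonitrile in the conductor-like model lowers the barrier in 31, leaves it about the same in 36 and raises it in 33: this step is one of the 33 with the higher barrier; in SMD acetonitrile raises this step's barrier.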